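Let us begin with what the forecaster could see, and what it could not. It had the structures, the bonds that change, the level, the medium and the question asked. What was hidden? Every number of the calculation. You get the same view now, and here is the step as drawn: `N#Cc1ccc(-c2ccc[c:6]([N+:2]#[C-:8])c2)cc1>>N#Cc1ccc(-c2ccc[c:6]([C:8]#[N:2])c2)cc1`. As drawn, from left to right, this step is a rearrangement of an isocyanide to a nitrile.

Read the labels with me. On the left, the ring carbon C6 carries N2, and N2 is triple-bonded to the terminal carbon C8; formally, N2 bears a plus charge and C8 a minus charge. On the right, C6 carries C8, and C8 is triple-bonded to N2, which is now the terminal atom. Which bonds change? C6-C8 forms and C6-N2 breaks, in the same step. Two benzene rings are joined by a single bond. The ring with C6 has its reacting group meta to that link, and the other ring has a cyano group para to it.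

What would someone reason from this view alone? The forecaster pictured C6 bridging N2 and C8 at the saddle point. The forecaster reasoned that an aryl carbon should migrate somewhat more easily than an alkyl carbon, because the ring could stabilise the partial positive charge expected on C6. It thought the remote cyano group should weaken that help only slightly. The forecaster concluded that the barrier should come out somewhat below that of an alkyl isocyanide. The forecaster expected both partial bonds at the saddle point to be long, with the forming C6-C8 the longer and the breaking C6-N2 stretched somewhat less. It reasoned that two partial bonds of comparable length in a strongly exothermic step should mean a central transition state.

Turn now to the calculation. What kind of saddle point separates the two sides? The optimised structure has a single imaginary frequency of 397i cm-1, and the path runs in one stage.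

How high is the climb? What follows is electronic energy at ωB97M-V/def2-TZVP on geometries from B3LYP-D3(BJ)/def2-SVP in the gas phase wherever nothing else is named, with each barrier counted from the reactant at its lowest located minimum. For this step the calculation gives a barrier in electronic energy above the reactant at its lowest located minimum at ωB97M-V/def2-TZVP//B3LYP-D3(BJ)/def2-SVP in the gas phase that comes to 37.1 kcal/mol. The blind forecast of 37.0 kcal/mol for the barrier in electronic energy above the reactant at its lowest located minimum at ωB97M-V/def2-TZVP//B3LYP-D3(BJ)/def2-SVP in the gas phase came out 0.1 kcal/mol too low, which counts as a hit. And the step as a whole? It comes with a -19.6 kcal/mol reaction energy in electronic energy between the separate, relaxed molecules of the two sides at ωB97M-V/def2-TZVP//B3LYP-D3(BJ)/def2-SVP in the gas phase.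

Now to the geometry at the heart of the step. Take the breaking bond, where the optimised geometries give a C6-N2 distance of 1.38 Å at the reactant end of the path and a C6-N2 distance of 1.78 Å at the transition state. The forecast of 1.85 Å for C6-N2 came out 0.07 Å too long, which counts as a hit. The bond that forms shows a C6-C8 distance of 1.44 Å at the product end of the path and a C6-C8 distance of 1.64 Å at the transition state. The forecast of 1.95 Å for C6-C8 came out 0.31 Å too long.

What does the motion along the path look like? C6-C8 makes up 20% of the stretching of the two forming and breaking bonds in the imaginary mode, while C6-N2 makes up 80% of the stretching of the two forming and breaking bonds in the imaginary mode.

Lengths are one ruler, and you can use a second one. By bond order is meant the Wiberg bond order in the IAO basis, by charge the IAO charge, at B3LYP-D3(BJ)/def2-SVP. With that ruler in hand you read off a bond order of 0.68 for C6-C8 at the transition state and a bond order of 0.45 for C6-N2. Set those against the end points of the path: C6-C8 has covered 62% of the way to its product bond order, and C6-N2 has covered 59% of the way to its product bond order. On average the two forming and breaking bonds stand at 60% of their change in bond order.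

Where, then, does the saddle point sit along the path? The blind forecast that the transition state would be central does not hold: the transition state is late.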